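Notes to self on what "the barrier" means for this cycloaddition. Start with what the drawings show. The diene is `Br[C:3]([CH:6]=[CH2:4])=[CH2:2]`: bromine sits on C3, an inner carbon, and the methylene ends are C2 and C4. The other partner is `COC(=O)[CH:1]=[CH2:5]`: the methyl ester group hangs on C1, and C5 is a bare methylene. In the product `COC(=O)[C@@H:1]1[CH2:2][C:3](Br)=[CH:6][CH2:4][CH2:5]1` the ester-bearing C1 is joined to C2, the carbon next to the bromine-bearing C3. Two bonds form, C4-C5 and C2-C1. C6-C3 rises to a double bond, and C2-C3, C4-C6 and C1-C5 drop to single bonds. The reacting atoms make a ring of six atoms at the transition state, which is endo and has the ester carbonyl group s-cis to the reacting C1-C5 double bond.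

Before any number, the expectation from the structures alone. The forecaster reasoned that bromine at the inner position would leave the diene only weakly activated. It thought that the ester would make the alkene the electron-accepting partner, so the barrier should be moderate. The forecaster expected bond making next to the bromine-bearing carbon to be somewhat hampered, so the barrier should sit a bit above that of the unsubstituted diene. For the reaction energy, the forecaster argued that trading two pi bonds for two sigma bonds while closing a cyclohexene should release a great deal of energy, and that the two substituents would shift this only slightly.

Convention for what comes next: unless something else is named, an energy here is an electronic energy at ωB97M-V/def2-TZVP on geometries from B3LYP-D3(BJ)/def2-SVP in the gas phase, and a barrier is counted from the separated molecules. For the saddle point the calculation gives a 16.7 kcal/mol barrier in electronic energy above the separated molecules at ωB97M-V/def2-TZVP//B3LYP-D3(BJ)/def2-SVP in the gas phase. The blind forecast of 21.5 kcal/mol for the barrier in electronic energy above the separated molecules at ωB97M-V/def2-TZVP//B3LYP-D3(BJ)/def2-SVP in the gas phase came out 4.8 kcal/mol too high. Across the whole step there is a reaction energy in electronic energy between the separate, relaxed molecules of the two sides at ωB97M-V/def2-TZVP//B3LYP-D3(BJ)/def2-SVP in the gas phase that comes to -48.2 kcal/mol. On that quantity, the blind forecast of -40.0 kcal/mol for the reaction energy in electronic energy between the separate, relaxed molecules of the two sides at ωB97M-V/def2-TZVP//B3LYP-D3(BJ)/def2-SVP in the gas phase came out 8.2 kcal/mol too high.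

Now the starting point of the count. The two partners form a complex, and from that zero the same saddle point has a 19.6 kcal/mol barrier in electronic energy above the complex of the two partners at ωB97M-V/def2-TZVP//B3LYP-D3(BJ)/def2-SVP in the gas phase. At the level of the geometries, counted from the complex of the two partners the barrier in electronic energy at B3LYP-D3(BJ)/def2-SVP in the gas phase is 4.5 kcal/mol higher than counted from the separated molecules. The depth of the complex is no sharp number here: in a double-zeta basis close partners borrow each other's basis functions, and that lowers both the complex and the transition state by a few kcal/mol against the separated molecules.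

Next the level, geometries unchanged: with the saddle point and the minima on both sides kept as optimised at B3LYP-D3(BJ)/def2-SVP, the barrier in electronic energy above the separated molecules in the gas phase comes to 9.6 kcal/mol at B3LYP-D3(BJ)/def2-SVP, 20.0 kcal/mol at B3LYP/6-31G(d), 13.9 kcal/mol at B3LYP-D3(BJ)/def2-TZVP and 16.7 kcal/mol at ωB97M-V/def2-TZVP. As shifts: set against B3LYP-D3(BJ)/def2-SVP, B3LYP/6-31G(d)//B3LYP-D3(BJ)/def2-SVP raises the barrier, counted from the separated molecules, by 10.4 kcal/mol, both in electronic energy in the gas phase. Likewise, set against B3LYP-D3(BJ)/def2-SVP, B3LYP-D3(BJ)/def2-TZVP//B3LYP-D3(BJ)/def2-SVP raises the barrier, counted from the separated molecules, by 4.2 kcal/mol, both in electronic energy in the gas phase.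

Solvent models come at the end. For toluene, going from the gas phase to a conductor-like polarizable continuum model of toluene at B3LYP-D3(BJ)/def2-SVP, in electronic energy, moves the barrier, counted from the separated molecules, by 0.0 kcal/mol, which counts as about the same, and going from the gas phase to the SMD (solvation model based on density) continuum model of toluene at B3LYP-D3(BJ)/def2-SVP, in electronic energy, moves the barrier, counted from the separated molecules, by 0.1 kcal/mol, which counts as about the same. For acetonitrile, going from the gas phase to a conductor-like polarizable continuum model of acetonitrile at B3LYP-D3(BJ)/def2-SVP, in electronic energy, moves the barrier, counted from the separated molecules, by 0.2 kcal/mol, which counts as about the same, and going from the gas phase to the SMD (solvation model based on density) continuum model of acetonitrile at B3LYP-D3(BJ)/def2-SVP, in electronic energy, moves the barrier, counted from the separated molecules, by 0.7 kcal/mol, which counts as about the same.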